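Look at what sits on the reacting atoms in `CC(=O)[C:9]#[N+:2][O-:3].C/[N:7]=[CH:1]/CCC#N>>CC(=O)[C:9]1=[N:2][O:3][C@H:1](CCC#N)[N:7]1C`. On the left stands `CC(=O)[C:9]#[N+:2][O-:3]`. Its carbon C9 carries an acetyl group, with the carbonyl carbon of that group bonded straight to C9. C9 is triply bonded to N2, N2 carries a formal positive charge, and O3, bonded to N2, carries a formal negative charge. Beside it stands `C/[N:7]=[CH:1]/CCC#N`. Its N7 carries a methyl group and is double-bonded to C1. C1 carries one hydrogen and a chain of two methylene groups that ends in a cyano group. Those two methylene groups stand between the cyano group and C1, and the cyano group has no label and no part in the bond changes.

As drawn, from left to right, this step is a 1,3-dipolar cycloaddition of a nitrile oxide to an imine.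

Two bonds form in this step, and each joins one molecule to the other. C9-N7 is the new bond between the carbon of the nitrile oxide and the nitrogen of the imine. O3-C1 is the new bond between the oxygen of the nitrile oxide and the carbon of the imine. C9-N2 drops to a double bond. N7-C1 drops to a single bond. N2-O3 is drawn as a single bond on both sides of the arrow. Nothing leaves: every atom of the two molecules is still there in `CC(=O)[C:9]1=[N:2][O:3][C@H:1](CCC#N)[N:7]1C`, and the formal charges on N2 and O3 are gone from that drawing.

Now read the product atom by atom. C9 keeps its acetyl group and has N7 as a new neighbour. N7 keeps its methyl group and is bonded to both C9 and C1. C1 keeps its hydrogen and its chain and has O3 as a new neighbour, which gives it four different groups, and the drawing shows it with one fixed configuration. At the saddle point the five reacting atoms C9, N2, O3, C1 and N7 form a ring.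

How far a bond has come means the share that it has made of its change in Wiberg bond order between the path's two ends; energies are electronic, at B3LYP-D3(BJ)/def2-SVP, in the gas phase, counted from the complex of the two partners. 16.2 kcal/mol up to the saddle point, -24.4 kcal/mol from end to end of the path. The saddle point in numbers: C9-N7 2.01 Å (bond order 0.34) and O3-C1 2.52 Å (bond order 0.14). On the mean the two forming bonds have come 23% of their way at the saddle point; the 35 steps of its class computed alike show a median of 24%, eight of ten between 20% and 27%: this step lies inside that span. Of these steps the half with a reaction energy of -33.2 kcal/mol or under has its saddle points at a median of 23%, the other half at 25%: in this class the bonds have come less far at the saddle points of the more downhill steps; this step is of the less downhill half. Three classes computed alike, in the order of their median reaction energies, each with that median and with the median of how far the bonds have come at its saddle points: a 1,3-dipolar cycloaddition of a nitrile imine to a carbonyl group, 54 steps: -42.9 kcal/mol, 26%; this step's class, 35 steps: -33.2 kcal/mol, 24%; a four-centre elimination of a hydrogen halide, 60 steps: +14.1 kcal/mol, 50%. On a next step of this step's class allow for 4 points to either side of the class's median: eight of ten or more of its steps lie within that; less far the more downhill that next step is.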